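Take the step as drawn: `CC[C+]([CH:9]=[CH2:7])/[CH:5]=[CH:4]/Cl>>CCC1=[CH:5][C@@H:4](Cl)[CH2:7][CH+:9]1`. C4 carries a chlorine atom and one hydrogen, and C7 is a bare methylene end. C9 and C5 both sit on the carbon that bears the ethyl group and the formal positive charge. On the right, C7-C4 closes as a new bond, C7-C9 drops to a single bond, C5-C4 drops to a single bond and the bond between C5 and the ethyl-bearing carbon rises to a double bond. The drawn product holds a ring of five carbon atoms. Its formal positive charge stands on C9.

As drawn, from left to right, this step is a 4 pi electrocyclic ring closure of a pentadienyl cation.

What has to be known before anyone quotes a barrier for this step? How high is the saddle point, which kind of energy is meant, and how far does the figure move when that kind or the level is changed? What follows is electronic energy at ωB97M-V/def2-TZVP on geometries from B3LYP-D3(BJ)/def2-SVP in the gas phase wherever nothing else is named, with each barrier counted from the reactant at its lowest located minimum. On that footing the step has a 10.6 kcal/mol barrier in electronic energy above the reactant at its lowest located minimum at ωB97M-V/def2-TZVP//B3LYP-D3(BJ)/def2-SVP in the gas phase.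

Is one number enough? Start with vibration. Zero-point energy is the vibrational energy that every molecule keeps even at absolute zero. With it included, the step shows a 9.7 kcal/mol barrier in electronic energy with zero-point energy above the reactant at its lowest located minimum at ωB97M-V/def2-TZVP//B3LYP-D3(BJ)/def2-SVP in the gas phase. Going from electronic energy to electronic energy with zero-point energy at B3LYP-D3(BJ)/def2-SVP in the gas phase moves the barrier, counted from the reactant at its lowest located minimum, by 0.9 kcal/mol, which counts as about the same.

What does enthalpy say? The calculation arrives at a 9.0 kcal/mol barrier in enthalpy above the reactant at its lowest located minimum at ωB97M-V/def2-TZVP//B3LYP-D3(BJ)/def2-SVP in the gas phase. Going from electronic energy to enthalpy at B3LYP-D3(BJ)/def2-SVP in the gas phase lowers the barrier, counted from the reactant at its lowest located minimum, by 1.6 kcal/mol.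

And free energy, in its harmonic form? Here the step has a 10.6 kcal/mol barrier in free energy (harmonic, 1 atm) above the reactant at its lowest located minimum at ωB97M-V/def2-TZVP//B3LYP-D3(BJ)/def2-SVP in the gas phase. Going from electronic energy to free energy (harmonic, 1 atm) at B3LYP-D3(BJ)/def2-SVP in the gas phase moves the barrier, counted from the reactant at its lowest located minimum, by 0.0 kcal/mol, which counts as about the same.

Does the treatment of the low modes matter? With that treatment the figure is a 10.5 kcal/mol barrier in free energy (low modes after Grimme, 1 atm) above the reactant at its lowest located minimum at ωB97M-V/def2-TZVP//B3LYP-D3(BJ)/def2-SVP in the gas phase. Going from electronic energy to free energy (low modes after Grimme, 1 atm) at B3LYP-D3(BJ)/def2-SVP in the gas phase moves the barrier, counted from the reactant at its lowest located minimum, by 0.1 kcal/mol, which counts as about the same.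

The standard state remains to be tested. In the harmonic treatment, the molar standard state gives a 10.6 kcal/mol barrier in free energy (harmonic, 1 M) above the reactant at its lowest located minimum at ωB97M-V/def2-TZVP//B3LYP-D3(BJ)/def2-SVP in the gas phase. Going from electronic energy to free energy (harmonic, 1 M) at B3LYP-D3(BJ)/def2-SVP in the gas phase moves the barrier, counted from the reactant at its lowest located minimum, by 0.0 kcal/mol, which counts as about the same. With the low modes treated as before, the molar standard state gives a 10.5 kcal/mol barrier in free energy (low modes after Grimme, 1 M) above the reactant at its lowest located minimum at ωB97M-V/def2-TZVP//B3LYP-D3(BJ)/def2-SVP in the gas phase. Going from electronic energy to free energy (low modes after Grimme, 1 M) at B3LYP-D3(BJ)/def2-SVP in the gas phase moves the barrier, counted from the reactant at its lowest located minimum, by 0.1 kcal/mol, which counts as about the same.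

What of the level itself? Hold the geometries fixed and change the method and the basis set. On the geometries optimised at B3LYP-D3(BJ)/def2-SVP, the saddle point's and those of the minima on both sides, the barrier in electronic energy above the reactant at its lowest located minimum in the gas phase comes to 14.2 kcal/mol at B3LYP-D3(BJ)/def2-SVP, 13.5 kcal/mol at B3LYP-D3(BJ)/6-31G(d), 11.3 kcal/mol at M06-2X/6-31G(d), 12.3 kcal/mol at ωB97X-D/def2-TZVP and 10.6 kcal/mol at ωB97M-V/def2-TZVP. Each level can then be checked against the level of the geometries. Set against B3LYP-D3(BJ)/def2-SVP, B3LYP-D3(BJ)/6-31G(d)//B3LYP-D3(BJ)/def2-SVP moves the barrier, counted from the reactant at its lowest located minimum, by 0.7 kcal/mol, which counts as about the same, both in electronic energy in the gas phase. Set against B3LYP-D3(BJ)/def2-SVP, M06-2X/6-31G(d)//B3LYP-D3(BJ)/def2-SVP lowers the barrier, counted from the reactant at its lowest located minimum, by 2.9 kcal/mol, both in electronic energy in the gas phase. Set against B3LYP-D3(BJ)/def2-SVP, ωB97X-D/def2-TZVP//B3LYP-D3(BJ)/def2-SVP lowers the barrier, counted from the reactant at its lowest located minimum, by 1.9 kcal/mol, both in electronic energy in the gas phase.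

Where does the step lead? The step ends with a reaction energy of -10.2 kcal/mol in electronic energy between the minima at the two ends of the path at ωB97M-V/def2-TZVP//B3LYP-D3(BJ)/def2-SVP in the gas phase. The geometry's own level gives a reaction energy of -5.6 kcal/mol in electronic energy between the minima at the two ends of the path at B3LYP-D3(BJ)/def2-SVP in the gas phase.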